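A formyl group changes its seat. The forecaster thought exactly that on seeing `N/C=C(/N)C(=O)C=O` beside `NC(=C=O)C(N)C=O`. I write the step out with labels before going further: `N/[CH:6]=[C:7](/N)[C:8](=O)[CH:9]=O>>N[CH:6]([CH:9]=O)[C:7](N)=[C:8]=O`.

I read the drawing for myself. C9 is the aldehyde carbon. In the reactant it is bonded to C8, the ketone carbon. In the product it is bonded to C6. C8-C9 breaks. C9-C6 forms. C7 stands between C6 and C8, so the reacting atoms make a ring of four. C7-C6 drops to a single bond. C8-C7 rises to a double bond. Good. That is the skeleton.

Now the forecaster's reasoning. The forecaster reasoned that the reactant is a strongly stabilised push-pull chain fed by two amino groups. It reasoned that the product gives this up for a ketene and a tetrahedral C6. The step was expected to cost energy. The forecaster inferred that the transition state should therefore look like the product. For the barrier, the forecaster pictured C9 bridging C6 and C8 as a migrating acyl fragment. It thought that the amino group on C6 would help the new bond. It reasoned that this help would take something off the barrier. It also held that a one-step shift of a carbon group, the lost conjugation and the new ketene would keep the barrier high. For the geometry, the forecaster reasoned that a product-like saddle point should have C9-C6 a little tighter than C8-C9.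

I commit to that as the expectation. Now the calculation.

Geometry comes before energy. At the saddle point the calculation gives C9-C6 at 2.22 Å and C8-C9 at 2.00 Å at the transition state. I set the two side by side: C8-C9 at the transition state, 2.00 Å, is shorter than C9-C6, 2.22 Å.

Next, how much bond is in each. A word on definitions: the charges are IAO charges and the bond orders are of Wiberg's kind, in the IAO basis, at B3LYP-D3(BJ)/def2-SVP on the data set's geometries. The calculation gives a C9-C6 bond order of 0.31 at the transition state and a C8-C9 bond order of 0.38. The two bonds of the backbone show a C8-C7 bond order of 1.50 and a C7-C6 bond order of 1.03. On how far each has come: C9-C6 has made 32% of its change in bond order, and C8-C9 has made 61% of its change in bond order. For the pair, on average the two forming and breaking bonds stand at 47% of their change in bond order. The calculation also gives a synchronicity of 0.70 at the transition state.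

Now I need energies. The convention: unless something else is named, an energy here is an electronic energy at B3LYP-D3/TZVP in the gas phase, and a barrier is counted from the reactant as the data set optimised it on its own. The energies are the RGD1 data set's own, at B3LYP-D3/TZVP; the set assigned the saddle point to this reaction with a trained classifier and reports no path followed from it at a DFT level; bond orders and charges are ours, at B3LYP-D3(BJ)/def2-SVP on the data set's geometries. The calculation gives a barrier of 65.1 kcal/mol in electronic energy at B3LYP-D3/TZVP in the gas phase (above the reactant as the data set optimised it on its own). Between the two sides it gives a reaction energy of 21.0 kcal/mol in electronic energy at B3LYP-D3/TZVP in the gas phase (between the molecules of the two sides, each as the data set optimised it on its own). For the way back it gives a reverse barrier of 44.0 kcal/mol in electronic energy at B3LYP-D3/TZVP in the gas phase (above the product as the data set optimised it on its own).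

Guess by guess, then. On the height: the blind forecast of 40.0 kcal/mol for the barrier in electronic energy at B3LYP-D3/TZVP in the gas phase (above the reactant as the data set optimised it on its own) came out 25.1 kcal/mol too low. On the look of the saddle point: the blind forecast that the transition state would be late does not hold: this is a central transition state. On the forming bond: the blind forecast of 2.00 Å for C9-C6 at the transition state came out 0.22 Å too short. On the breaking bond: the forecast of 2.05 Å for C8-C9 came out 0.05 Å too long, which counts as a hit.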